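`O=[S@:4](c1ccc(Cl)cc1)[O:6][CH2:5][CH:3]=[CH2:1]>>O=[S:4](c1ccc(Cl)cc1)([CH2:1][CH:3]=[CH2:5])=[O:6]`

`COc1cccc([S@@:4](=O)[O:6][CH2:5][CH:3]=[CH2:1])c1>>COc1cccc([S:4](=O)([CH2:1][CH:3]=[CH2:5])=[O:6])c1`

Read from left to right, both reactions drawn here are of one class: each is a [2,3] rearrangement of an allyl sulfinate to an allyl sulfone.

Common to the 4-chlorophenyl member and the 3-methoxyphenyl member is the reacting core. Each reactant is a sulfinate ester: an allyl chain of C1, C3 and C5 is joined through O6 to the sulfur atom S4, which also carries a doubly bonded oxygen atom that bears no label and stays on sulfur. In both reactions the new C1-S4 bond forms and the C5-O6 bond breaks. The C1-C3 bond drops to a single bond, C3-C5 rises to a double bond, and O6-S4 rises to a double bond. The reacting atoms S4, O6, C5, C3 and C1 form a ring of five atoms at the transition state.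

The one group that differs is the aryl group bonded directly to S4, the atom at which the new bond forms. In the 4-chlorophenyl member its ring carries chlorine opposite the carbon bonded to S4. In the 3-methoxyphenyl member its ring carries a methoxy group with one ring carbon between it and that carbon. The products are the corresponding allyl sulfones, in which S4 carries two doubly bonded oxygen atoms, the aryl ring and the chain through C1.

One set of geometries, from B3LYP-D3(BJ)/def2-SVP, serves both levels; gaps of 1.0 kcal/mol or less are left uncalled; the barriers are given in electronic energy, in the gas phase; a barrier means, for both members, the height above the reactant at its lowest located minimum.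

For the 4-chlorophenyl member the barrier at B3LYP-D3(BJ)/def2-SVP is 35.3 kcal/mol, for the 3-methoxyphenyl member it is 33.6 kcal/mol, a gap of 1.7 kcal/mol with the 3-methoxyphenyl member as the lower.

At ωB97M-V/def2-TZVP one finds a barrier of 36.5 kcal/mol for the 4-chlorophenyl member and of 34.9 kcal/mol for the 3-methoxyphenyl member; the 3-methoxyphenyl member's is the lower by 1.6 kcal/mol.

Going from B3LYP-D3(BJ)/def2-SVP to ωB97M-V/def2-TZVP, the barrier of the 4-chlorophenyl member moves by +1.2 kcal/mol, that of the 3-methoxyphenyl member by +1.3 kcal/mol; with its sign, as the 3-methoxyphenyl member's barrier less the 4-chlorophenyl member's, the gap reads -1.7 kcal/mol and then -1.6 kcal/mol: a move of 0.1 kcal/mol.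

Over 69 counted pairs, made of 54 reactions of this class, barriers move by 1.2 kcal/mol in the median, gaps by 0.5 kcal/mol, each taken without its sign; in eight of ten pairs the gap moves by 0.9 kcal/mol at most; the order that is called at B3LYP-D3(BJ)/def2-SVP, in 43 pairs, stands at ωB97M-V/def2-TZVP in 36, is turned round in none and is too close to call in 7; this pair is among those counted.

Should a further pair of this class come up, the gap at ωB97M-V/def2-TZVP is usually found within 0.9 kcal/mol of the gap at B3LYP-D3(BJ)/def2-SVP; the barriers themselves move at least twice as far: 1.2 kcal/mol in the median against 0.5 kcal/mol; these numbers leave aside how near either level comes to the truth.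

The gap of this pair moves by 0.1 kcal/mol, which lies within the 0.9 kcal/mol that covers eight cases of ten; the 3-methoxyphenyl member has the lower barrier at B3LYP-D3(BJ)/def2-SVP and at ωB97M-V/def2-TZVP alike: the order holds.

How often such an estimate holds was counted on some computed cases of the class; for further cases it may hold less often.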